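`C=N[C:4](N)([C-:2]=[NH2+:3])[C:6](=C)C`

The question: what barrier do two levels of calculation give on one set of geometries for the step below, and what allowance does that leave for a next step of its class?

C4 of the reactant is a saturated carbon bearing an amino group, the nitrogen of a methylene imine, C2, and C6, the central carbon of an isopropenyl group with its methyl group and methylene end; C2 has no hydrogen and a formal negative charge, and it is doubly bonded to N3, which has two hydrogens and a formal positive charge: `C=N[C:4](N)([C-:2]=[NH2+:3])[C:6](=C)C>>C=N/[C:4](N)=[C:2](/[C:6](=C)C)[NH2:3]`. The steps of one class all share one pattern of changing bonds between the same elements; in this step a carbon-carbon bond forms, a carbon-carbon bond breaks, a carbon-carbon single bond becomes a double bond and a carbon-nitrogen double bond becomes a single bond; the members are steps that start from one molecule, taken from a public data set and computed anew. The class takes in which changing bonds share an atom and leaves out all else in a structure; in size the members go up to 10 non-hydrogen atoms.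

The reactant is a single open-chain molecule, and its two formal charges stand on the neighbouring atoms C2 and N3. In the step the isopropenyl group moves from C4 to C2: C4-C6 breaks and C2-C6 forms. C2-N3 drops to a single bond, and C2-C4 rises to a double bond. At the saddle point C2, C4 and C6 form a three-membered ring, with N3 outside it. In the product C2 bears the isopropenyl group and N3 as a neutral amino group, C4 bears the amino group and the imine nitrogen, and both formal charges are gone.

The geometries come from B3LYP-D3(BJ)/def2-SVP; the barriers, electronic energies in the gas phase, count from the minimum at the reactant end of the path. +0.4 kcal/mol: by so much this step's barrier moves from B3LYP/def2-SVP, 27.3 kcal/mol, to B3LYP-D3(BJ)/def2-SVP, 27.7 kcal/mol. Among the 137 steps of its class computed alike the median move is +0.2 kcal/mol; between -0.4 kcal/mol and +0.6 kcal/mol lie eight of ten: this step lies inside that span. A small median move, +0.2 kcal/mol: the allowance is what to mind; take the barrier at B3LYP/def2-SVP of a next step computed alike and add the median of its class; the barrier at B3LYP-D3(BJ)/def2-SVP should lie within 0.6 kcal/mol of that: of the steps counted, eight of ten or more bear that out. This step's own barriers, 27.3 kcal/mol at B3LYP/def2-SVP and 27.7 kcal/mol at B3LYP-D3(BJ)/def2-SVP, differ by 0.4 kcal/mol; with the median added the sum reads 27.5 kcal/mol and misses by 0.2 kcal/mol: within the allowance. This step belongs to the 137 steps counted.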